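Which bonds have to be made and broken, atom by atom, in `CC[CH2:2][C:8](C)(C)[N+:4](=[O:5])[O-:9]>>CC[CH:2]=[C:8](C)C.[N:4](=[O:5])[OH:9]`?

The step drawn here, read from left to right, is a five-centre loss of nitrous acid from a nitroalkane. One bond forms, H2-O9, and two break, H2-C2 and C8-N4.

What does the reactant carry at the carbons that react? The molecule `CC[CH2:2][C:8](C)(C)[N+:4](=[O:5])[O-:9]` is an open chain with no ring. Its carbon C8 is bonded to two methyl groups, to the nitrogen N4 and to the carbon C2, so it bears no hydrogen. C2 is a methylene carbon: beside C8 it holds an ethyl group, H2 and one further hydrogen.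

What sits on the nitrogen? N4 is drawn with a formal positive charge, double-bonded to O5 and single-bonded to O9, and O9 carries a formal negative charge. The two charges cancel, so the molecule as drawn is neutral.

Which atoms does the hydrogen connect? Reading along the drawn skeleton, H2 is bonded to C2, C2 to C8, C8 to N4 and N4 to O9. The new bond H2-O9 joins the two ends of this chain of atoms, and the break at C8-N4 parts the carbon skeleton from the nitrogen and its two oxygens.

What comes out? Two neutral molecules, `CC[CH:2]=[C:8](C)C` and `[O:5]=[N:4][OH:9]`. In the alkene `CC[CH:2]=[C:8](C)C`, C2-C8 rises to a double bond; C2 now bears the ethyl group and one hydrogen. In the nitrous acid `[O:5]=[N:4][OH:9]`, O9 bears the former H2 and no formal charge remains on N4 or O9.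

Barriers from the reactant at its lowest located minimum, in electronic energy, in the gas phase, on geometries optimised at B3LYP-D3(BJ)/def2-SVP. This step's barrier reads 43.1 kcal/mol at B3LYP-D3(BJ)/def2-SVP and 46.3 kcal/mol at ωB97M-V/def2-TZVP, a move by +3.2 kcal/mol. Over 37 steps of the class, computed alike, that change has a median of +3.1 kcal/mol; its middle eight tenths run from +2.5 kcal/mol to +3.7 kcal/mol: this step lies inside that span. For a next step of this class computed alike: add the class's median to the barrier at B3LYP-D3(BJ)/def2-SVP and allow for 0.6 kcal/mol: in eight of ten or more of these steps the sum lay that near the barrier at ωB97M-V/def2-TZVP. For this step the sum is 46.2 kcal/mol and the barrier at ωB97M-V/def2-TZVP 46.3 kcal/mol: 0.1 kcal/mol apart, within the allowance; taken as it is, the barrier at B3LYP-D3(BJ)/def2-SVP misses that at ωB97M-V/def2-TZVP by 3.2 kcal/mol; this step is itself among the 37 steps counted.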